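The forecaster had the drawing, the bonds that change, the level and the medium to go on; it had no energy, no length and no charge from the calculation. A synthetic chemist starts from the same place, the drawing: `COC(=O)[C@H:6]([F:8])[CH2:7][SiH3:3]>>COC(=O)[CH:6]=[CH2:7].[F:8][SiH3:3]`.

The step drawn here, read from left to right, is a four-centre beta-elimination of a 2-substituted ethylsilane.

Read the left side atom by atom. C7 is a methylene carbon that carries the silyl group through Si3. C6 is its neighbour and carries F8, the ester group and one hydrogen. The right side holds two molecules, methyl acrylate and fluorosilane. One bond forms, Si3-F8. Two bonds break, Si3-C7 and C6-F8. C7-C6 rises to a double bond, and the ester group comes through with its atoms unchanged in the drawing. Fluorine therefore moves from carbon to silicon, and silicon leaves carbon.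

The forecaster pictured the silyl group and the fluorine departing together, with F8 bridging C6 and Si3. It reasoned that silicon should be the driving partner. It argued that silicon would readily expand its coordination and form a very strong bond to fluorine. The forecaster expected Si3-F8 to begin forming while Si3-C7 was only partly stretched. It thought the need to break two bonds at once would cost energy. It expected the reaction as a whole to run strongly downhill, and it reasoned that this would leave the cost of reaching the saddle point in place. The forecaster judged that the s-cis ester arrangement should neither greatly help nor hinder the barrier. It guessed a figure for the barrier, and it guessed lengths for the two bonds on silicon as well. It expected Si3-C7 to be stretched from a normal length at the saddle point. It expected Si3-F8 to be fairly well formed there but still long beside the product bond. The forecaster reasoned that fluorine should reach silicon ahead of the full cleavage of the carbon-silicon bond. The forecaster concluded that both bonds should stand roughly midway between their reactant and product values, and it expected a central transition state.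

Now for the calculation, and for the height of the climb. Barriers are counted from the minimum at the reactant end of the path; unless something else is named they are given in electronic energy, in the gas phase, at ωB97M-V/def2-TZVP//B3LYP-D3(BJ)/def2-SVP. For this step the calculation gives a barrier in electronic energy above the minimum at the reactant end of the path at ωB97M-V/def2-TZVP//B3LYP-D3(BJ)/def2-SVP in the gas phase that comes to 33.9 kcal/mol. The blind forecast of 35.0 kcal/mol for the barrier in electronic energy above the minimum at the reactant end of the path at ωB97M-V/def2-TZVP//B3LYP-D3(BJ)/def2-SVP in the gas phase lies 1.1 kcal/mol over the calculated value and counts as a hit. Over the whole step the calculation has a reaction energy in electronic energy between the minima at the two ends of the path at ωB97M-V/def2-TZVP//B3LYP-D3(BJ)/def2-SVP in the gas phase that comes to -20.3 kcal/mol. The path runs in one stage.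

Turning to the bonds on silicon, take the one that goes: the optimised structures have Si3-C7 at 1.90 Å at the reactant end of the path and Si3-C7 at 2.12 Å at the transition state. The forecast of 2.20 Å for Si3-C7 is 0.08 Å longer than the calculated value and counts as a hit. For the new bond on silicon the two ends of the comparison are Si3-F8 at 1.64 Å at the product end of the path and Si3-F8 at 1.90 Å at the transition state. The forecast of 1.90 Å for Si3-F8 is exactly the calculated value and counts as a hit. On the carbon side the fluorine starts from C6-F8 at 1.38 Å at the reactant end of the path and reaches C6-F8 at 1.88 Å at the transition state.

How far has each bond come? The bond orders are of Wiberg's kind, in the IAO basis and the charges are IAO charges, at B3LYP-D3(BJ)/def2-SVP. The bond orders come out as Si3-F8 with a bond order of 0.35 at the transition state, Si3-C7 with a bond order of 0.52 and C6-F8 with a bond order of 0.32. The carbon-carbon bond shows C7-C6 with a bond order of 1.36. The bond order of Si3-C7 at the transition state, 0.52, is larger than that of C6-F8, 0.32. The charges belong beside these: on silicon the calculation has Si3 with a charge of 0.62 e at the reactant end of the path and Si3 with a charge of 0.79 e at the transition state. The fluorine shows F8 with a charge of -0.31 e at the reactant end of the path and F8 with a charge of -0.49 e at the transition state.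

Put each bond on the scale of its own whole change. Si3-F8 has made 49% of its change in bond order, and Si3-C7 has made 44% of its change in bond order. C6-F8 has made 63% of its change in bond order. At the transition state, Si3-C7 is less advanced than C6-F8. On average the three forming and breaking bonds stand at 52% of their change in bond order at the transition state. As for the look of the saddle point, the blind forecast that the transition state would be central holds: the saddle point is central.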